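Which bonds change in the step `Fc1ccc([C:5]#[N+:7][O-:2])cc1.[CH:4]#[CH:6]>>Fc1ccc(-[c:5]2[n:7][o:2][cH:6][cH:4]2)cc1`, and what stands on each of its two sides?

The ring of atoms in which the bonds change has five members: C5, N7, O2, C6 and C4. As drawn, from left to right, this step is a 1,3-dipolar cycloaddition of a nitrile oxide to an alkyne.

On the left stand two molecules. One, `[O-:2][N+:7]#[C:5]c1ccc(F)cc1`, is the nitrile oxide: C5 is triple-bonded to N7, N7 carries a formal positive charge and O2 a formal negative charge. C5 bears a phenyl ring with a fluorine para to it. The other, `[CH:4]#[CH:6]`, is acetylene, with the triple bond C4-C6 and one hydrogen on each carbon; its two ends are identical as drawn, and the labels alone tell them apart. On the right stands one molecule, `Fc1ccc(-[c:5]2[cH:4][cH:6][o:2][n:7]2)cc1`, an isoxazole. Two bonds form: C5-C4 joins the carbon of the nitrile oxide to one alkyne carbon, and O2-C6 joins its oxygen to the other. These two bonds close the ring. No bond breaks outright as drawn. In a Kekulé drawing of the product, C5-N7 is a double bond where the nitrile oxide has a triple one, and C4-C6 is a double bond where the alkyne has a triple one. The formal charges on N7 and O2 are gone on the product side, where both atoms are neutral.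

In this class two molecules become one; everything here is at B3LYP-D3(BJ)/def2-SVP in the gas phase, the geometries and harmonic frequencies too; a reaction energy here is the product side's energy less the reactant side's, taken between the separate, relaxed molecules of the two sides. This step's reaction energy: -82.7 kcal/mol in electronic energy, -77.2 kcal/mol with zero-point energy; the correction is +5.5 kcal/mol. Joining two molecules into one turns part of their free motion into vibrations; each vibration holds zero-point energy even at absolute zero, and the product side carries more of that energy. Over all 22,029 computed steps in which two molecules become one, whatever their class, none larger than 28 non-hydrogen atoms, the correction has a median of +4.5 kcal/mol, and four in five lie between +3.4 kcal/mol and +5.6 kcal/mol; so a step of no known class is estimated by its electronic reaction energy plus 4.5 kcal/mol, with 1.1 kcal/mol as the margin. That margin comes from the classes counted, most of them cycloadditions, and holds less often outside them. +4.7 kcal/mol is the median correction of 231 counted steps of this one class; four in five of them lie from +3.9 kcal/mol to +5.1 kcal/mol; this step lies over that range. Knowing the class sharpens the estimate: add 4.7 kcal/mol to the electronic reaction energy of a further step to reach the one with zero-point energy, margin 0.8 kcal/mol, that range's farthest reach from its median; what the margin covers is the correction's spread, not the error of a reaction energy. On this step, by the count of molecules alone, -82.7 kcal/mol plus 4.5 kcal/mol gives -78.2 kcal/mol, 1.0 kcal/mol from the computed -77.2 kcal/mol: inside the count's margin of 1.1 kcal/mol. By the class's rule the estimate is -82.7 kcal/mol plus 4.7 kcal/mol, or -78.0 kcal/mol: a gap of 0.8 kcal/mol to the computed -77.2 kcal/mol, inside that rule's margin of 0.8 kcal/mol; on this step the class's rule is the closer of the two; since the class's margin is the longer side of the class's range, a step beyond the end nearer the median can still lie inside that margin.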